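Study notes: one saddle point, several barriers.

Start with the drawing. The first partner is `Cc1ccc(-[c:5]2nc[cH:9][n:6][n:4]2)cc1`, with a six-membered ring holding three nitrogens. C5 carries the tolyl group and is bonded to N4 and to an unlabelled ring nitrogen. C9 carries a hydrogen and is bonded to N6, and N6 is bonded to N4. The second partner is `CO[C:8]#[CH:2]`: C8 carries the methoxy group, and C2 is the terminal carbon with its hydrogen.

The whole step as drawn: `Cc1ccc(-[c:5]2nc[cH:9][n:6][n:4]2)cc1.CO[C:8]#[CH:2]>>CO[c:8]1[cH:9]cn[c:5](-c2ccc(C)cc2)[cH:2]1.[N:6]#[N:4]`. Reading off the bonds, C5-C2 and C9-C8 form, while C5-N4 and N6-C9 break. N4 and N6 end up as dinitrogen, the methoxy group stays on C8 and the tolyl group stays on C5. The new ring has six atoms and one nitrogen.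

As drawn, from left to right, this step is a Diels-Alder reaction of a triazine or pyridazine with an alkyne in which dinitrogen leaves in the same kinetic step. From the saddle point the path followed at this level leads down to the aromatic ring and dinitrogen and passes the bicyclic adduct's geometry without stopping at a minimum.

How high is the climb to the saddle point between these structures? From which starting point is it counted? What happens to the number when the method or the medium changes?

One convention for these notes: the level is ωB97M-V/def2-TZVP//B3LYP-D3(BJ)/def2-SVP in the gas phase, the energies are given in electronic energy and a barrier is counted from the separated molecules, unless something else is named. On that footing the calculation gives a barrier of 22.2 kcal/mol in electronic energy above the separated molecules at ωB97M-V/def2-TZVP//B3LYP-D3(BJ)/def2-SVP in the gas phase.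

The two partners also form a complex, and that gives a second zero. Taken from there, the same saddle point has a barrier of 27.9 kcal/mol in electronic energy above the complex of the two partners at ωB97M-V/def2-TZVP//B3LYP-D3(BJ)/def2-SVP in the gas phase.

How far apart do the two zeros lie on the method used for the geometries? Counted from the complex of the two partners the barrier in electronic energy at B3LYP-D3(BJ)/def2-SVP in the gas phase is 7.6 kcal/mol higher than counted from the separated molecules. The depth of the complex is no sharp number here: in a double-zeta basis close partners borrow each other's basis functions, and that lowers both the complex and the transition state by a few kcal/mol against the separated molecules.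

Next variable: the method behind the energy. Level after level on the same structures (the saddle point and the minima on both sides, from B3LYP-D3(BJ)/def2-SVP), the barrier in electronic energy above the separated molecules in the gas phase reads 19.6 kcal/mol at B3LYP-D3(BJ)/def2-SVP, 22.4 kcal/mol at B3LYP-D3(BJ)/def2-TZVP, 23.2 kcal/mol at M06-2X/def2-TZVP and 22.2 kcal/mol at ωB97M-V/def2-TZVP.

Two shifts are worth writing down separately. Staying with the same functional, from B3LYP-D3(BJ)/def2-SVP to B3LYP-D3(BJ)/def2-TZVP//B3LYP-D3(BJ)/def2-SVP the barrier, counted from the separated molecules, rises by 2.8 kcal/mol; both barriers are in electronic energy in the gas phase. Changing the functional as well, from B3LYP-D3(BJ)/def2-SVP to M06-2X/def2-TZVP//B3LYP-D3(BJ)/def2-SVP the barrier, counted from the separated molecules, rises by 3.6 kcal/mol; both barriers are in electronic energy in the gas phase.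

Last variable: the medium, with two continuum models for each of two solvents. For the first solvent, at B3LYP-D3(BJ)/def2-SVP, in electronic energy, a conductor-like polarizable continuum model of acetonitrile in place of the gas phase raises the barrier, counted from the separated molecules, by 1.7 kcal/mol. With its second model, at B3LYP-D3(BJ)/def2-SVP, in electronic energy, the SMD (solvation model based on density) continuum model of acetonitrile in place of the gas phase raises the barrier, counted from the separated molecules, by 2.4 kcal/mol. For the other solvent, at B3LYP-D3(BJ)/def2-SVP, in electronic energy, a conductor-like polarizable continuum model of toluene in place of the gas phase moves the barrier, counted from the separated molecules, by 1.0 kcal/mol: the two values count as about the same. With its second model, at B3LYP-D3(BJ)/def2-SVP, in electronic energy, the SMD (solvation model based on density) continuum model of toluene in place of the gas phase raises the barrier, counted from the separated molecules, by 2.2 kcal/mol.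

That leaves where the step leads. The path carries a -102.3 kcal/mol reaction energy in electronic energy between the minima at the two ends of the path at B3LYP-D3(BJ)/def2-SVP in the gas phase. The step has a -106.6 kcal/mol reaction energy in electronic energy between the minima at the two ends of the path at ωB97M-V/def2-TZVP//B3LYP-D3(BJ)/def2-SVP in the gas phase.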